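Which bonds have to be made and broken, and between which labelled atoms, in `CC(C)Cc1cc[n:7]cc1.[CH2:1]1[O:2][O:5]1>>CC(C)Cc1cc[n+:7]([O-:2])cc1.[CH2:1]=[O:5]`? The step drawn here, read from left to right, is an oxidation of a pyridine at nitrogen to its N-oxide by a dioxirane. One bond is new on the product side, N7-O2, and two are gone, O2-O5 and O2-C1. What are the molecules on the left? The pyridine is a six-membered ring of five carbons and one nitrogen, with an isobutyl group on the ring carbon opposite that nitrogen. The dioxirane is a three-membered ring of one carbon and two oxygens. What sits at the reacting atoms? N7 has two ring carbons as neighbours and carries no hydrogen, and C1 carries two hydrogens beside its bonds to O2 and O5. O2 passes to N7 and leaves both of its partners. And what do you find on the right? There are two molecules. In the first, the ring of the pyridine is there with N7 bearing a formal plus charge, and O2, bonded to N7 alone, bears a formal minus charge. The second is formaldehyde, in which O5-C1 rises to a double bond and O5 has C1 as its one neighbour. Reaction energies are differences between the separate, relaxed molecules of the two sides; electronic energies in the gas phase are used throughout; the two levels differ in how the energy is computed, not in the structures: the geometries are those of B3LYP-D3(BJ)/def2-SVP. This step's reaction energy is -34.1 kcal/mol at B3LYP-D3(BJ)/def2-SVP and -26.9 kcal/mol at ωB97M-V/def2-TZVP; that is a shift of +7.2 kcal/mol. Within the class, over 36 counted steps, the same change of level shifts the reaction energy by +6.8 kcal/mol in the median, by +6.2 kcal/mol to +7.7 kcal/mol in eight of ten; this step is among those counted and lies inside that span. As to a further step of the class, its reaction energy at B3LYP-D3(BJ)/def2-SVP plus 6.8 kcal/mol stands for the one at ωB97M-V/def2-TZVP, allowing 0.9 kcal/mol, as far as that span reaches from the median; such a margin covers the move from one level to the other and says nothing of the error left at the second. Applied to this step, the rule turns -34.1 kcal/mol into -27.3 kcal/mol (plus 6.8 kcal/mol); at ωB97M-V/def2-TZVP the calculation gives -26.9 kcal/mol; the difference, 0.4 kcal/mol, is inside the margin; without the median shift the two values lie 7.2 kcal/mol apart.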